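Before any number is quoted, what has to happen to the atoms? Two bonds must be made between `C[C:5](=[CH2:8])[C:4](F)=[CH2:6]` and `FC(F)(F)[CH:9]=[O:1]`: C6-C9 forms, and C8-O1 forms. Nothing is broken outright. C6-C4 drops to a single bond, C5-C8 drops to a single bond, C9-O1 drops to a single bond, and C4-C5 rises to a double bond. The product `C[C:5]1=[C:4](F)[CH2:6][C@H:9](C(F)(F)F)[O:1][CH2:8]1` is a ring of six atoms, one of them oxygen. At the transition state the reacting atoms form a ring of six atoms, and its shape is exo.

How high is the saddle point, then? That question is incomplete until a convention is fixed. In what comes next, energies are given in electronic energy at ωB97M-V/def2-TZVP//B3LYP-D3(BJ)/def2-SVP in the gas phase, unless something else is named, and a barrier is counted from the separated molecules. Under that convention the calculation gives a barrier of 17.0 kcal/mol in electronic energy above the separated molecules at ωB97M-V/def2-TZVP//B3LYP-D3(BJ)/def2-SVP in the gas phase.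

Is this the only figure that may be called the barrier? What does the zero-point energy do to it? The same saddle point then has a barrier of 18.6 kcal/mol in electronic energy with zero-point energy above the separated molecules at ωB97M-V/def2-TZVP//B3LYP-D3(BJ)/def2-SVP in the gas phase. And the thermal terms of the enthalpy? Here the computed value is a barrier of 17.9 kcal/mol in enthalpy above the separated molecules at ωB97M-V/def2-TZVP//B3LYP-D3(BJ)/def2-SVP in the gas phase. What comes of the step to free energy? The harmonic treatment yields a barrier of 31.7 kcal/mol in free energy (harmonic, 1 atm) above the separated molecules at ωB97M-V/def2-TZVP//B3LYP-D3(BJ)/def2-SVP in the gas phase. Does it matter how the low modes are handled? With that change one finds a barrier of 32.2 kcal/mol in free energy (low modes after Grimme, 1 atm) above the separated molecules at ωB97M-V/def2-TZVP//B3LYP-D3(BJ)/def2-SVP in the gas phase.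

A free energy also needs a standard state. For a dissolved species the standard state is a fixed reference concentration of one mole per litre, in place of the reference pressure used for a gas. Quoted in that state, the harmonic result is a barrier of 29.9 kcal/mol in free energy (harmonic, 1 M) above the separated molecules at ωB97M-V/def2-TZVP//B3LYP-D3(BJ)/def2-SVP in the gas phase.

One thing is still open: from where is the count taken? Is there a second starting point once the two molecules have met? For that starting point the calculation finds a barrier of 18.5 kcal/mol in electronic energy above the complex of the two partners at ωB97M-V/def2-TZVP//B3LYP-D3(BJ)/def2-SVP in the gas phase.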